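Which bonds change in this step, and what stands on each side of it?

Start with the groups on and next to the reacting atoms in the reaction as drawn: `C[C:8]1=[C:5](C2CC2)[C@@H:3]2CC[C@H:2]1[C:1]2=[O:6]>>C[C:8]1=[CH:2]CC[CH:3]=[C:5]1C1CC1.[C-:1]#[O+:6]`. The step drawn here, read from left to right, is a cheletropic loss of carbon monoxide from a cyclic ketone to a diene. The left side holds one molecule, a bicyclic ketone. C1 carries O6 as a carbonyl group and bridges C2 and C3, each of which bears one hydrogen. A chain of two methylene groups also links C2 and C3. Beyond that, C2 is bonded to C8 and C3 to C5, and a double bond joins C8 and C5. C8 bears a methyl group and C5 a cyclopropyl group. The right side holds two molecules. One is carbon monoxide, with a triple bond between C1 and O6, a formal negative charge on C1 and a formal positive charge on O6. The other is a cyclohexadiene with one six-membered ring. Going from left to right, C3-C1 breaks and C2-C1 breaks. No pair of atoms that is unbonded on the left is bonded on the right. C3-C5 rises to a double bond, C8-C2 rises to a double bond, and C5-C8 drops to a single bond.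

One set of geometries, optimised at B3LYP-D3(BJ)/def2-SVP, serves both levels; electronic energies in the gas phase are used throughout; reaction energies are differences between the separate, relaxed molecules of the two sides. From B3LYP/def2-SVP to B3LYP-D3(BJ)/def2-SVP this step's reaction energy goes from 9.6 kcal/mol to 13.6 kcal/mol, a shift of +4.0 kcal/mol. Over 454 counted steps of this class, the median shift is +3.7 kcal/mol, with eight of ten between +2.7 kcal/mol and +4.2 kcal/mol; this step is among those counted and lies inside that span. For a further step of this class, the reaction energy at B3LYP-D3(BJ)/def2-SVP is estimated as the one at B3LYP/def2-SVP plus 3.7 kcal/mol, with a margin of 1.0 kcal/mol, as far as that span reaches from the median; that margin is on the change of level alone. Applied to this step, the rule turns 9.6 kcal/mol into 13.3 kcal/mol (plus 3.7 kcal/mol); the value computed at B3LYP-D3(BJ)/def2-SVP is 13.6 kcal/mol; 0.3 kcal/mol apart, inside the margin.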